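How high is the barrier of the step `CC[C:5](=O)[O:9]/[CH:6]=[N:1]/c1cccc(F)c1>>CC[C:5](=O)[N:1](c1cccc(F)c1)[CH:6]=[O:9]`, and what does its transition state look like?

The forecaster could see the structures, the bonds that change, the level and the medium, and it could see no number of the calculation. As drawn, from left to right, this step is a Mumm rearrangement.

In the reactant, C5 is the carbonyl carbon of the propanoyl group and is bound to O9. O9 is bound to C6, and C6 is double-bonded to N1, which carries the fluorophenyl ring. In the product, C5 is bound to N1, and C6 is a formyl carbon carrying O9. N1-C5 forms and O9-C5 breaks. As drawn, C6-O9 rises to a double bond and C6-N1 drops to a single bond.

The forecaster reasoned that the lone pair of N1 would attack C5 and that C5 would bridge N1 and O9 in a cyclic arrangement. The forecaster expected compressed angles at C5 and C6 and a constrained approach of the lone pair. It reasoned that conjugation with the aryl ring should make N1 less nucleophilic and that the meta-fluorine should withdraw a little more density. The forecaster thought the ester carbonyl a good electrophile and expected O9 to be a reasonable leaving group. The forecaster inferred its barrier from the balance of these costs and aids. It expected N1-C5 to be still fairly long and O9-C5 to be stretched at the transition state. The forecaster judged that the two bonds at C5 should change roughly synchronously, and it concluded that the transition state should be central.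

Now the calculation. Energies are given in electronic energy with zero-point energy at ωB97M-V/def2-TZVP//B3LYP-D3(BJ)/def2-SVP in the gas phase and a barrier is counted from the reactant at its lowest located minimum, unless something else is named. A change of medium comes up at the outset. At B3LYP-D3(BJ)/def2-SVP, in electronic energy, the SMD (solvation model based on density) continuum model of toluene in place of the gas phase lowers the barrier, counted from the reactant at its lowest located minimum, by 1.1 kcal/mol. At B3LYP-D3(BJ)/def2-SVP, in electronic energy, the SMD (solvation model based on density) continuum model of acetonitrile in place of the gas phase moves the barrier, counted from the reactant at its lowest located minimum, by 0.9 kcal/mol: the two values count as about the same.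

The height of the barrier is the main question. On the geometries optimised at B3LYP-D3(BJ)/def2-SVP, the saddle point's and those of the minima on both sides, the barrier in electronic energy with zero-point energy above the reactant at its lowest located minimum in the gas phase comes to 21.3 kcal/mol at B3LYP-D3(BJ)/def2-SVP, 26.8 kcal/mol at M06-2X/6-31G(d), 21.5 kcal/mol at PBE0-D3(BJ)/def2-TZVP, 23.0 kcal/mol at ωB97X-D/6-311+G(d,p) and 23.8 kcal/mol at ωB97M-V/def2-TZVP. The blind forecast of 33.0 kcal/mol for the barrier in electronic energy with zero-point energy above the reactant at its lowest located minimum at ωB97M-V/def2-TZVP//B3LYP-D3(BJ)/def2-SVP in the gas phase was 9.2 kcal/mol too high. The whole step carries a reaction energy that comes to -10.9 kcal/mol in electronic energy with zero-point energy between the reactant and the product, each at its lowest located minimum at ωB97M-V/def2-TZVP//B3LYP-D3(BJ)/def2-SVP in the gas phase.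

The geometry comes next, starting at the bond that breaks. The reactant has O9-C5 measuring 1.41 Å at the reactant end of the path. The optimised saddle point has O9-C5 measuring 1.84 Å at the transition state. The forecast of 1.85 Å for O9-C5 was 0.01 Å too long, which counts as a hit.

For the attacking nitrogen, the same structure has N1-C5 measuring 1.94 Å. The forecast of 1.75 Å for N1-C5 was 0.19 Å too short. Next comes N1-C5 measuring 1.43 Å at the product end of the path.

How far have the bonds come at the saddle point? The charges are IAO charges and the bond orders are of Wiberg's kind, in the IAO basis, at B3LYP-D3(BJ)/def2-SVP. The two bonds at C5 show an N1-C5 bond order of 0.39 at the transition state and an O9-C5 bond order of 0.41. The two bonds at C6 show a C6-O9 bond order of 1.39 and a C6-N1 bond order of 1.50. The path begins with O9 with a charge of -0.32 e at the reactant end of the path and reaches O9 with a charge of -0.42 e at the transition state. Likewise it begins with N1 with a charge of -0.32 e at the reactant end of the path and reaches N1 with a charge of -0.28 e at the transition state.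

N1-C5 has covered 37% of the way to its product bond order, and O9-C5 has covered 55% of the way to its product bond order. On average the two forming and breaking bonds stand at 46% of their change in bond order. The blind forecast that the transition state would be central holds: the transition state is central.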